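`[Pd+:3]<-1<-2(<-[P:1](C)(C)c3ccccc3[P:6]2(C)C)(<-[CH2:5]=[CH2:2]1)[c:4]1ccccc1NC1OCC(=O)C=1C(OCC)=O`

Both sides of this step keep P1 and P6 on Pd3, and both keep the furanone arm, with its ethyl ester, on the aryl ring through the amino nitrogen. Here is the step: `[Pd+:3]<-1<-2(<-[P:1](C)(C)c3ccccc3[P:6]2(C)C)(<-[CH2:5]=[CH2:2]1)[c:4]1ccccc1NC1OCC(=O)C=1C(OCC)=O>>[Pd+:3]<-1<-2([CH2:2][CH2:5][c:4]31ccccc3NC1OCC(C=1C(OCC)=O)=O)<-[P:1](c1c([P:6]2(C)C)cccc1)(C)C`. The change drawn is an insertion of an alkene into a bond between cationic palladium and an aryl carbon. Beside those phosphorus atoms, the start puts the aryl carbon C4 and the ethylene carbons C2 and C5 on Pd3. In the starting complex Pd3 holds bis(dimethylphosphino)benzene, and the whole is a singly charged cation, treated without a counterion. The geometries and energies were obtained with OrbMol v2, a neural network potential. In the drawing C4-C5 forms while Pd3-C5 breaks, C2-C5 drops from a double to a single bond, Pd3-C2 goes from a dative to a single bond and Pd3-C4 loosens. At the end C4 still fills a site on Pd3, and the drawing gives this looser hold as an arrow. On Pd3, C4 lies opposite P1 at the start and C2 opposite P6 at the end; forms with the ligands rearranged were not computed. The alkene starts in the plane of the other ligands, so no turn from an upright form is in the barrier.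

The forecaster saw the structures, the type of step, the method and a remark on the start, and no number. The forecaster began with a square-planar cation gripped by a compact, rigid chelate of strongly donating phosphorus atoms, and pictured the aryl group simply migrating onto C5 in a single swing. The positive charge made the held alkene hungry for electrons and the aryl group weakened its hold on the metal, and both pushed the forecaster toward a low barrier. The forecaster reasoned that the tight bite of the chelate left room for the aryl ring to swing, and that the side arm twisted that ring out of the plane, which helped its pi cloud reach C5. Against this, the forecaster worried that the arm might steady the start through weak contacts with the cation, which would add a little to the barrier. The saddle was placed early to central, with the new carbon-carbon bond well formed and Pd3-C4 only mildly stretched, because the aryl carbon kept its contact with the metal as it moved. The overall step looked clearly downhill to the forecaster, who weighed a pi bond and a metal-aryl bond against a carbon-carbon sigma bond and a metal-alkyl bond. The ring's side-on contact would refill part of the open site, yet that contact was judged weaker than the alkene's hold, which trimmed the net release.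

How far along is the new bond at the top of the climb? In the reactant form C4-C5 is 2.69 Å, at the transition state 2.00 Å, in the product form 1.53 Å. On C4-C5 in the transition structure the forecaster said 2.02 Å, which is 0.02 Å too long. How far has the aryl carbon let go of the metal by then? Pd3-C4 runs from 2.08 Å in the reactant form to 2.16 Å at the saddle point. The guess of 2.13 Å for Pd3-C4 at the transition state was 0.03 Å too short. What happens to the old alkene unit? In the reactant form Pd3-C5 is 2.32 Å, at the transition state 2.35 Å, in the product form 2.67 Å, and C2-C5 is 1.36 Å in the reactant form, 1.43 Å at the saddle point and 1.53 Å in the product form. Pd3-C2 goes from 2.10 Å in the transition structure to 2.06 Å in the product form. What of the phosphorus atoms? Pd3-P1 goes from 2.34 Å through 2.27 Å in the transition state to 2.21 Å, and Pd3-P6 moves from 2.26 Å in the reactant form to 2.30 Å in the transition state and to 2.35 Å in the product form. OrbMol v2 imitates ωB97M-V/def2-TZVPD; a small network taught at that level on similar steps corrected its electronic energies. Now for the energies. The zero is the starting minimum, in gas-phase electronic energy, where nothing else is named. The step climbs to a saddle point 11.2 kcal/mol above the start in electronic energy. A single starting conformer lies behind the barrier. On the barrier in electronic energy the forecaster gave 14.0 kcal/mol, which is 2.8 kcal/mol too high. The climb costs 12.2 kcal/mol as the free energy of activation at 298 K and one atmosphere (Grimme's treatment of low modes). The correction enters the electronic energy only, and the thermal terms are the potential's own. Counted from the start, the final form is 9.5 kcal/mol lower in electronic energy. For end minus start in electronic energy the guess was -11.0 kcal/mol, 1.5 kcal/mol too low. In free energy at 298 K the end lies at -8.5 kcal/mol against the start. That leaves 20.7 kcal/mol in electronic energy for the reverse step. The remaining steps of the cycle were left out.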